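`C[C:1]1=[CH:3][C:9](=O)[C@H:8]1Oc1ccccc1`

The case concerns a single four-membered ring. Its carbonyl carbon is C9, which is bonded to C3 and to C8. C8 carries the phenoxy group and one hydrogen, and it is joined to C1. C1 carries the methyl group and C3 carries one hydrogen, with a double bond between C1 and C3. The step under discussion is `C[C:1]1=[CH:3][C:9](=O)[C@H:8]1Oc1ccccc1>>C/[C:1]([CH:3]=[C:9]=O)=[CH:8]\Oc1ccccc1`.

The step drawn here, read from left to right, is an electrocyclic ring opening of a cyclobutenone to a vinylketene.

Across the arrow, C9-C8 breaks. C9-C3 rises to a double bond, C1-C8 rises to a double bond, and C3-C1 drops to a single bond.

The forecaster reasoned that opening the small ring would offset the cost of losing a sigma bond. It thought the phenoxy group would act as a lone-pair donor on the carbon that loses its bond. The methyl group on C1 was expected to help slightly. These effects should pull the barrier below that of an unsubstituted cyclobutenone. For the reaction energy, the forecaster reasoned that opening the ring would be traded against the lost bond and the cost of forming a ketene. It expected the donor substitution to bring the step near balance and still leave the product above the reactant.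

Some convention is needed before any energy is quoted, and here what follows is electronic energy at ωB97M-V/def2-TZVP on geometries from B3LYP-D3(BJ)/def2-SVP in the gas phase wherever nothing else is named, with each barrier counted from the reactant at its lowest located minimum. The opening of the ring meets a barrier in electronic energy above the reactant at its lowest located minimum at ωB97M-V/def2-TZVP//B3LYP-D3(BJ)/def2-SVP in the gas phase that comes to 25.6 kcal/mol. As for this height, the blind forecast of 26.0 kcal/mol for the barrier in electronic energy above the reactant at its lowest located minimum at ωB97M-V/def2-TZVP//B3LYP-D3(BJ)/def2-SVP in the gas phase came out 0.4 kcal/mol too high, which counts as a hit.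

Zero-point energy enters first, in a barrier in electronic energy with zero-point energy above the reactant at its lowest located minimum at ωB97M-V/def2-TZVP//B3LYP-D3(BJ)/def2-SVP in the gas phase that comes to 23.7 kcal/mol. Enthalpy comes next, as a barrier in enthalpy above the reactant at its lowest located minimum at ωB97M-V/def2-TZVP//B3LYP-D3(BJ)/def2-SVP in the gas phase that comes to 23.8 kcal/mol.

The free energy of activation is the free-energy difference between the saddle point and the starting species, the quantity that enters a rate expression.

The harmonic treatment yields a barrier in free energy (harmonic, 1 atm) above the reactant at its lowest located minimum at ωB97M-V/def2-TZVP//B3LYP-D3(BJ)/def2-SVP in the gas phase that comes to 23.2 kcal/mol. Treating the low modes separately leads to a barrier in free energy (low modes after Grimme, 1 atm) above the reactant at its lowest located minimum at ωB97M-V/def2-TZVP//B3LYP-D3(BJ)/def2-SVP in the gas phase that comes to 23.5 kcal/mol. The choice of standard state is the last one on this list, and it gives a barrier in free energy (harmonic, 1 M) above the reactant at its lowest located minimum at ωB97M-V/def2-TZVP//B3LYP-D3(BJ)/def2-SVP in the gas phase that comes to 23.2 kcal/mol. With the low modes treated as before, the calculation has a barrier in free energy (low modes after Grimme, 1 M) above the reactant at its lowest located minimum at ωB97M-V/def2-TZVP//B3LYP-D3(BJ)/def2-SVP in the gas phase that comes to 23.5 kcal/mol. Expressed as a shift, going from electronic energy to free energy (harmonic, 1 M) at B3LYP-D3(BJ)/def2-SVP in the gas phase lowers the barrier, counted from the reactant at its lowest located minimum, by 2.4 kcal/mol.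

The minimum at the reactant end of the path is a starting point of its own, and from it the count gives a barrier in electronic energy above the minimum at the reactant end of the path at ωB97M-V/def2-TZVP//B3LYP-D3(BJ)/def2-SVP in the gas phase that comes to 25.6 kcal/mol.

The step ends with a reaction energy in electronic energy between the minima at the two ends of the path at ωB97M-V/def2-TZVP//B3LYP-D3(BJ)/def2-SVP in the gas phase that comes to 1.4 kcal/mol. The same two ends show a reaction energy in electronic energy between the minima at the two ends of the path at B3LYP-D3(BJ)/def2-SVP in the gas phase that comes to -0.6 kcal/mol. The separate molecules show a reaction energy in electronic energy between the separate, relaxed molecules of the two sides at ωB97M-V/def2-TZVP//B3LYP-D3(BJ)/def2-SVP in the gas phase that comes to -0.1 kcal/mol. The blind forecast of 4.0 kcal/mol for the reaction energy in electronic energy between the separate, relaxed molecules of the two sides at ωB97M-V/def2-TZVP//B3LYP-D3(BJ)/def2-SVP in the gas phase came out 4.1 kcal/mol too high.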